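Bonds to make and break, read by label off the drawn reaction: `C[C:1]([CH:6]=[CH2:2])=[CH2:4].C[C:3](c1ccccc1)=[S:8]>>C[C:1]1=[CH:6][CH2:2][C@@:3](C)(c2ccccc2)[S:8][CH2:4]1`.

As drawn, from left to right, this step is a hetero-Diels-Alder reaction of a diene with a thiocarbonyl compound.

Two bonds form, C2-C3 between carbons and C4-S8 between carbon and sulfur. No atom leaves its partner entirely here. C3-S8 drops to a single bond. C1-C4 drops to a single bond, C2-C6 drops to a single bond, and C6-C1 rises to a double bond.

Now the molecules, left side. The diene is isoprene, an open chain running C4, C1, C6, C2, with methylene ends at C4 and C2, one hydrogen on C6 and a methyl group on C1. Its partner is thioacetophenone, where C3 carries a methyl group and a phenyl ring and is double-bonded to S8.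

Right side: a single molecule, a six-membered ring that runs C1, C6, C2, C3, S8, C4 and back to C1, with sulfur as its one heteroatom. C2 and C4 are ring methylene groups now, and C3 is a stereocentre, drawn with one defined configuration, bonded to C2 and S8 besides its methyl and phenyl groups.

All energies are electronic energies in the gas phase; one set of geometries, optimised at B3LYP-D3(BJ)/def2-SVP, serves both levels; a reaction energy is the difference between the separate, relaxed molecules of the two sides.

From M06-2X/def2-TZVP to ωB97M-V/def2-TZVP this step's reaction energy goes from -36.3 kcal/mol to -38.9 kcal/mol; that is a shift of -2.6 kcal/mol.

Within the class, over 160 counted steps, the median shift is -2.8 kcal/mol, with eight of ten between -4.3 kcal/mol and -1.4 kcal/mol; this step is among those counted and lies inside that span.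

As to a further step of the class, the class's rule gives that step's reaction energy at ωB97M-V/def2-TZVP as the one at M06-2X/def2-TZVP less 2.8 kcal/mol, usually to within 1.5 kcal/mol, as far as that span reaches from the median; the margin tells how well the one level can stand in for the other in this class, not how accurate either is; in this class the margin exceeds half of the median shift (1.5 kcal/mol against 2.8 kcal/mol): eight of ten counted steps shift the same way, by anything from -4.3 kcal/mol to -1.4 kcal/mol, so the rule gives the direction rather than the size.

Worked on this step, -36.3 kcal/mol less 2.8 kcal/mol makes -39.1 kcal/mol, where ωB97M-V/def2-TZVP gives -38.9 kcal/mol; the difference, 0.2 kcal/mol, is inside the margin; if the 2.8 kcal/mol is left out, the gap comes to 2.6 kcal/mol.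

How often such an estimate holds was counted on some computed cases of the class; for further cases it may hold less often.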